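For `C[C:1](C)=[CH:5]/[C:6](N)=[C:4](\C)N>>C[C:1]1(C)[CH:5]=[C:6](N)[C:4]1(C)N`, where C4-C1 forms, C6-C4 and C1-C5 each drop to a single bond and C6-C5 rises to a double bond, what is the barrier of the step, where does it stand among steps with the same bond changes, and what is to be allowed for on a next one? In this step, as in every member of its class, a carbon-carbon bond forms, a carbon-carbon single bond becomes a double bond and two carbon-carbon double bonds become single bonds; the members are steps that start from one molecule, all from a public data set and recomputed here. Of a structure only the changing bonds, and which of them have an atom in common, decide on membership; 10 non-hydrogen atoms is the largest member's size.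

The reactant is an open-chain diene whose four reacting carbons run C1, C5, C6, C4, with the double bonds C1-C5 and C6-C4 joined by the single bond C6-C5. C1 carries two methyl groups, C5 one hydrogen, C6 an amino group, and C4 a methyl group and a second amino group. As drawn, the methyl group on C4 stands cis to C5 across C6-C4. The product is a cyclobutene: C4-C1 closes a four-membered ring of C1, C5, C6 and C4, whose one double bond is C6-C5. C1 now bears four carbon neighbours, C4 three carbon neighbours and a nitrogen. At the saddle point the reacting atoms form a ring of four atoms.

On geometries from B3LYP-D3(BJ)/def2-SVP throughout: electronic energies in the gas phase, with barriers from the minimum at the reactant end of the path. This step's barrier is 36.1 kcal/mol at B3LYP-D3(BJ)/def2-SVP and 38.3 kcal/mol at ωB97M-V/def2-TZVP: it moves by +2.2 kcal/mol. The class's own record, 388 steps computed alike: a median move of +1.2 kcal/mol, eight of ten from -0.1 kcal/mol to +2.5 kcal/mol: this step lies inside that span. The class's median move, +1.2 kcal/mol, is smaller than the allowance, so it is the allowance that counts; for a next step of this class computed alike, add the class's median to its barrier at B3LYP-D3(BJ)/def2-SVP and allow 1.3 kcal/mol either way for the barrier at ωB97M-V/def2-TZVP: eight of ten or more of the counted steps lay inside. This step's own barriers, 36.1 kcal/mol at B3LYP-D3(BJ)/def2-SVP and 38.3 kcal/mol at ωB97M-V/def2-TZVP, differ by 2.2 kcal/mol; once the median is added the distance is 1.0 kcal/mol (the sum: 37.3 kcal/mol): within the allowance. This step is itself among the 388 steps counted.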